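In `C[Si](C)(C)[N:8]=[N+:6]=[N-:7].C[CH:9]=[CH2:3]>>C[Si](C)(C)[N:8]1[N:6]=[N:7][CH2:3][C@H:9]1C` two bonds form, N8-C9 and N7-C3. As drawn, the partners are an azide carrying a trimethylsilyl group on one end nitrogen and propene, an alkene with one methyl group. The product is a ring of five atoms, three nitrogens in a row and two carbons, with the silyl group still on nitrogen and the methyl group on the carbon next to it. In the calculation, where the path begins, the two partners lie side by side in one complex.

The IAO charges on the labelled atoms, at B3LYP-D3(BJ)/def2-SVP, in e, each at the reactant end of the path, at the transition state and at the product end: N8 -0.53, -0.45, -0.37; N6 0.34, 0.19, -0.03; N7 -0.24, -0.19, -0.20; C9 -0.12, -0.08, -0.02; C3 -0.30, -0.30, -0.18.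

N6 is the middle nitrogen of the azide, drawn with a formal positive charge, and it sits between the silyl-bearing N8 and the end nitrogen N7. By the computed charges, the largest shift toward negative charge among the labelled atoms on the way to the transition state is N6's: 0.15 e. In the ring as drawn N6 carries no formal charge and keeps a double bond to N7. Most of the shift in charge on the labelled atoms comes after the transition state.

The Wiberg bond orders (IAO basis, at B3LYP-D3(BJ)/def2-SVP) of the bonds that change, again at the reactant end of the path, the transition state and the product end: N8-C9 0.00, 0.35, 0.96; N7-C3 0.00, 0.40, 1.00; N8-N6 1.58, 1.45, 1.17; C9-C3 1.97, 1.53, 0.99; N6-N7 2.27, 2.06, 1.80.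

N7-C3 joins the free end of the azide to the methylene end of propene, while the other new bond joins the silylated nitrogen to the carbon that bears the methyl group. At the saddle point, the transition state has a single imaginary frequency of 432i cm-1; of the stretching of the two forming bonds in that mode N7-C3 makes up the largest share, 59%.

N6 takes part in neither new bond, yet both of its nitrogen-nitrogen bonds are among the changing ones. Reactant end of the path, transition state, product end: in that order, the sum of the Wiberg orders of the changing bonds that end at one atom: N6 (N8-N6 and N6-N7): 3.85, 3.51, 2.97, the transition state's neither the lowest nor the highest of the three by as much as 0.10.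

For the azide and propene meeting in a ring of five reacting atoms, the calculation gives a barrier in electronic energy above the separated molecules at ωB97M-V/def2-TZVP//B3LYP-D3(BJ)/def2-SVP in the gas phase that comes to 23.0 kcal/mol.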